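Start with the groups that sit on and beside the reacting atoms of this step: `C[CH2:6][NH:4][C:9](N)=O>>[H]/[N:4]=[CH:6]\C.N[CH:9]=O`. The steps of its class are taken from two public data sets and computed anew: those in which the same pattern of bonds between the same elements forms, breaks and changes in order.

What do you find on the left? You have a urea with an ethyl group on one of its nitrogens. C6 is the methylene carbon of that ethyl group, and it bears a methyl group, H6, a second hydrogen and N4. N4 stands between C6 and C9 and carries one hydrogen of its own. C9 is the carbonyl carbon: it has a double bond to oxygen, a single bond to an amino group, and its third bond runs to N4.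

Which bonds change? Two bonds break and one forms. C6-H6 breaks. N4-C9 breaks as well, and there the one molecule comes apart into two. Where does H6 go? It passes from C6 to C9, the two atoms on either side of N4. At the saddle point, C6, H6, C9 and N4 form a ring of four atoms.

And what stands on the right? On one side, C6-N4 rises to a double bond: C6 now bears the methyl group and one hydrogen, N4 bears its one hydrogen, and you have the imine `[H]/[N:4]=[CH:6]\C`. On the other side, C9-H6 forms: C9 now bears the former H6 in the place of N4, beside its oxygen and its amino group, and you have formamide, `NC=O`.

The geometries come from B3LYP-D3(BJ)/def2-SVP; the barriers, electronic energies in the gas phase, count from the minimum at the reactant end of the path. Between B3LYP/def2-SVP and B3LYP-D3(BJ)/def2-SVP this step's barrier moves by -0.4 kcal/mol: from 96.4 kcal/mol to 96.0 kcal/mol. Of its class 86 steps are computed alike: for them that move has a median of -0.3 kcal/mol, and eight of ten lie between -0.7 kcal/mol and +0.2 kcal/mol: this step lies inside that span. The class's median move, -0.3 kcal/mol, is small: what counts on a next step of this class computed alike is the allowance: the barrier at B3LYP/def2-SVP with the median added came within 0.5 kcal/mol of the barrier at B3LYP-D3(BJ)/def2-SVP in eight of ten or more of these steps. This step's own sum, 96.1 kcal/mol, misses its barrier at B3LYP-D3(BJ)/def2-SVP by 0.1 kcal/mol: within the allowance; taken as it is, the barrier at B3LYP/def2-SVP misses that at B3LYP-D3(BJ)/def2-SVP by 0.4 kcal/mol; this step is one of the 86 steps counted.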